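What number is the barrier of the step `CC/[CH:3]=[CH:1]/[CH:6]=[CH:9]/CCC[CH:2]=[CH2:5]>>CC[C@@H:3]1[CH2:5][C@@H:2]2CCC[C@@H:9]2[CH:6]=[CH:1]1`, given that one saddle point can be quoted as several numbers?

Start with what is drawn. C3 carries an ethyl group, and C9 carries a chain of three methylene groups that runs to C2. C2 bears C5, a methylene end. C1 and C6 carry hydrogen alone. The reactant has double bonds at C1-C3, C9-C6 and C2-C5. Two bonds form, C9-C2 and C3-C5. C1-C3, C9-C6 and C2-C5 each drop to a single bond, and C6-C1 rises to a double bond. The drawn product holds a five-membered ring fused to a six-membered ring. At the saddle point the ring fusion is cis. The step drawn here, read from left to right, is an intramolecular Diels-Alder reaction.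

How high is the barrier in bare electronic energy? What becomes of it from one kind of energy to the next? What do other levels give on the same geometries, and what does a solvent model do?

For the energies below, the level is ωB97M-V/def2-TZVP//B3LYP-D3(BJ)/def2-SVP in the gas phase, the energies are given in electronic energy and a barrier is counted from the reactant at its lowest located minimum, unless something else is named. The step has a barrier of 27.6 kcal/mol at ωB97M-V/def2-TZVP//B3LYP-D3(BJ)/def2-SVP in the gas phase, in electronic energy, above the reactant at its lowest located minimum.

With zero-point energy included, the step shows a barrier of 28.5 kcal/mol at ωB97M-V/def2-TZVP//B3LYP-D3(BJ)/def2-SVP in the gas phase, in electronic energy with zero-point energy, above the reactant at its lowest located minimum. Enthalpy brings a barrier of 27.1 kcal/mol at ωB97M-V/def2-TZVP//B3LYP-D3(BJ)/def2-SVP in the gas phase, in enthalpy, above the reactant at its lowest located minimum. Free energy with every mode harmonic brings a barrier of 31.8 kcal/mol at ωB97M-V/def2-TZVP//B3LYP-D3(BJ)/def2-SVP in the gas phase, in free energy (harmonic, 1 atm), above the reactant at its lowest located minimum.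

The treatment of low modes after Grimme gives each vibration an entropy between that of a harmonic oscillator and that of a free rotor, closer to the rotor the softer the vibration, and it leaves zero-point energy and enthalpy harmonic. With that treatment the step has a barrier of 30.8 kcal/mol at ωB97M-V/def2-TZVP//B3LYP-D3(BJ)/def2-SVP in the gas phase, in free energy (low modes after Grimme, 1 atm), above the reactant at its lowest located minimum. Changing the standard state brings a barrier of 31.8 kcal/mol at ωB97M-V/def2-TZVP//B3LYP-D3(BJ)/def2-SVP in the gas phase, in free energy (harmonic, 1 M), above the reactant at its lowest located minimum. The same change brings a barrier of 30.8 kcal/mol at ωB97M-V/def2-TZVP//B3LYP-D3(BJ)/def2-SVP in the gas phase, in free energy (low modes after Grimme, 1 M), above the reactant at its lowest located minimum.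

Now the same geometries at other levels. With the saddle point and the minima on both sides kept as optimised at B3LYP-D3(BJ)/def2-SVP, the barrier in electronic energy above the reactant at its lowest located minimum in the gas phase comes to 22.7 kcal/mol at B3LYP-D3(BJ)/def2-SVP, 29.9 kcal/mol at B3LYP/6-31G(d), 22.5 kcal/mol at B3LYP-D3(BJ)/6-31G(d), 24.4 kcal/mol at M06-2X/6-31G(d) and 27.6 kcal/mol at ωB97M-V/def2-TZVP. Set against the level of the geometry itself, from B3LYP-D3(BJ)/def2-SVP to B3LYP/6-31G(d)//B3LYP-D3(BJ)/def2-SVP the barrier, counted from the reactant at its lowest located minimum, rises by 7.2 kcal/mol; both barriers are in electronic energy in the gas phase. In the same comparison, from B3LYP-D3(BJ)/def2-SVP to B3LYP-D3(BJ)/6-31G(d)//B3LYP-D3(BJ)/def2-SVP the barrier, counted from the reactant at its lowest located minimum, moves by 0.2 kcal/mol: the two values count as about the same; both barriers are in electronic energy in the gas phase. Likewise, from B3LYP-D3(BJ)/def2-SVP to M06-2X/6-31G(d)//B3LYP-D3(BJ)/def2-SVP the barrier, counted from the reactant at its lowest located minimum, rises by 1.7 kcal/mol; both barriers are in electronic energy in the gas phase.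

The solvent models come last. At B3LYP-D3(BJ)/def2-SVP, in electronic energy, a conductor-like polarizable continuum model of acetonitrile in place of the gas phase moves the barrier, counted from the reactant at its lowest located minimum, by 0.8 kcal/mol: the two values count as about the same, and at B3LYP-D3(BJ)/def2-SVP, in electronic energy, the SMD (solvation model based on density) continuum model of acetonitrile in place of the gas phase moves the barrier, counted from the reactant at its lowest located minimum, by 0.8 kcal/mol: the two values count as about the same. At B3LYP-D3(BJ)/def2-SVP, in electronic energy, a conductor-like polarizable continuum model of toluene in place of the gas phase moves the barrier, counted from the reactant at its lowest located minimum, by 0.5 kcal/mol: the two values count as about the same, and at B3LYP-D3(BJ)/def2-SVP, in electronic energy, the SMD (solvation model based on density) continuum model of toluene in place of the gas phase moves the barrier, counted from the reactant at its lowest located minimum, by 0.7 kcal/mol: the two values count as about the same.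

Where does the step lead? The step ends on a reaction energy of -35.9 kcal/mol at B3LYP-D3(BJ)/def2-SVP in the gas phase, in electronic energy, between the minima at the two ends of the path. The calculation finds a reaction energy of -39.6 kcal/mol at ωB97M-V/def2-TZVP//B3LYP-D3(BJ)/def2-SVP in the gas phase, in electronic energy, between the minima at the two ends of the path.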